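Notes to self on one step, forecast against calculation. Start with what was on the forecaster's desk: the structures, the bonds that change, the level, the medium and the questions asked. Every number of the calculation was out of its sight.

The step as drawn: `CC(C)/[CH:6]=[S+:8]/[O-:3].c1cc([CH:2]=[CH2:1])co1>>CC(C)[C@H:6]1[S:8][O:3][C@@H:2](c2ccoc2)[CH2:1]1`. The step drawn here, read from left to right, is a 1,3-dipolar cycloaddition of a sulfine (a thiocarbonyl oxide) to an alkene. Partner A is `CC(C)/[CH:6]=[S+:8]/[O-:3]`, which bears O3, C6 and S8, and partner B is `[CH2:1]=[CH:2]c1ccoc1`, which bears C1 and C2.

Reading the drawing atom by atom: C6 carries the isopropyl group and a hydrogen, and it is double-bonded to S8. S8 carries O3, which has the formal negative charge, while S8 has the formal positive one. On the other side, C2 carries the furan ring and is double-bonded to C1, the methylene end. Two bonds form, C6-C1 and O3-C2, and a five-membered ring closes through C6, S8, O3, C2 and C1. C6-S8 drops to a single bond. C1-C2 drops to a single bond too, and the furan ring ends up as a substituent on the new ring.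

The forecaster reasoned that partner B would donate into partner A. It thought C1 would be the more exposed and nucleophilic end of the alkene, so it expected C6-C1 to lead. It expected C2 to stabilize positive charge through the furan ring. It argued that the furan ring on C2 would hinder O3-C2, and it expected that bond to stay noticeably longer than C6-C1. For the barrier, the forecaster judged partner A to be a fairly stable dipole. It expected the isopropyl group on C6 to add some cost to the climb from the complex. The forecaster concluded that the transition state would be central, since both forming bonds would still be long and the pi systems only partly disrupted.

Now the calculation, geometry first. The carbon-carbon contact at the saddle point shows C6-C1 at 2.12 Å at the transition state. The forecast of 2.22 Å for C6-C1 is 0.10 Å longer than the calculated value and counts as a hit. For scale, compare C6-C1 at 1.54 Å at the product end of the path.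

On the oxygen side the saddle point has O3-C2 at 2.65 Å at the transition state. The forecast of 2.42 Å for O3-C2 is 0.23 Å shorter than the calculated value. The matching reference is O3-C2 at 1.44 Å at the product end of the path.

On to the bonding, with a word on the bookkeeping: the charges are IAO charges and the bond orders are of Wiberg's kind, in the IAO basis, at B3LYP-D3(BJ)/def2-SVP. The bonds of the old framework stand at a bond order of 1.27 for C6-S8 at the transition state, a bond order of 1.48 for C1-C2 and a bond order of 1.18 for S8-O3. The two new contacts carry a bond order of 0.45 for C6-C1 and a bond order of 0.15 for O3-C2. C6-C1 has covered 45% of the way to its product bond order, and O3-C2 has covered 15% of the way to its product bond order. On average the two forming bonds stand at 30% of their change in bond order. The blind forecast that the transition state would be central does not hold: this is an early transition state.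

As for the course of the path, the path runs in two stages through a single transition state, with no minimum between them. Along the path O3-C2 lags behind C6-C1. Turning to the charges, partner A has taken up 0.10 e of charge at the transition state, and partner B has given up 0.10 e of charge at the transition state.

Energies are next, and the convention goes down here: the level is ωB97M-V/def2-TZVP//B3LYP-D3(BJ)/def2-SVP in the gas phase and the energies are given in electronic energy, unless something else is named; a barrier is counted from the complex of the two partners. The price of reaching the saddle-point shapes comes from the distortion analysis: the electronic distortion energy of partner B at B3LYP-D3(BJ)/def2-SVP in the gas phase, 9.5 kcal/mol, is smaller than that of partner A, 12.9 kcal/mol. Opposite those two costs stands an electronic interaction energy of -18.8 kcal/mol between the two distorted partners at the transition state at B3LYP-D3(BJ)/def2-SVP in the gas phase.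

Two continuum media are worth a line each. For the polar one, going from the gas phase to the SMD (solvation model based on density) continuum model of acetonitrile at B3LYP-D3(BJ)/def2-SVP, in electronic energy, moves the barrier, counted from the separated molecules, by 0.3 kcal/mol, which counts as about the same. For the other, going from the gas phase to the SMD (solvation model based on density) continuum model of toluene at B3LYP-D3(BJ)/def2-SVP, in electronic energy, moves the barrier, counted from the separated molecules, by 0.9 kcal/mol, which counts as about the same.

The step as a whole carries a reaction energy of -27.6 kcal/mol in electronic energy between the minima at the two ends of the path at ωB97M-V/def2-TZVP//B3LYP-D3(BJ)/def2-SVP in the gas phase.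

Now the height of the saddle point itself. On the geometries optimised at B3LYP-D3(BJ)/def2-SVP, the saddle point's and those of the minima on both sides, the barrier in electronic energy above the complex of the two partners in the gas phase comes to 11.0 kcal/mol at B3LYP-D3(BJ)/def2-SVP, 15.0 kcal/mol at M06-2X/6-311+G(d,p), 9.9 kcal/mol at PBE0-D3(BJ)/def2-SVP, 16.0 kcal/mol at ωB97X-D/6-311+G(d,p) and 18.7 kcal/mol at ωB97M-V/def2-TZVP. The blind forecast of 17.0 kcal/mol for the barrier in electronic energy above the complex of the two partners at ωB97M-V/def2-TZVP//B3LYP-D3(BJ)/def2-SVP in the gas phase lies 1.7 kcal/mol under the calculated value and counts as a hit.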